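How far have the two new ring bonds come by the time this step reaches its saddle point?

The reaction as drawn is `C[C:4]#[N+:2][S-:9].CN(C)C(=O)[C:7]#[N:8]>>CN(C)C(=O)[c:7]1[s:9][n:2][c:4](C)[n:8]1`. The step drawn here, read from left to right, is a 1,3-dipolar cycloaddition of a nitrile sulfide to a nitrile. Partner A is `C[C:4]#[N+:2][S-:9]`, which bears N2, C4 and S9, and partner B is `CN(C)C(=O)[C:7]#[N:8]`, which bears C7 and N8.

Start with the structures. In partner A, C4 carries a methyl group and is triply bonded to N2, which in turn carries S9. In partner B, C7 carries the dimethylamide group and is triply bonded to N8. Two bonds have to form, C4-N8 and S9-C7, and no bond is drawn as breaking. The drawn product is a five-membered ring.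

What do the new bonds look like at the saddle point, and has one of them come further than the other? The optimised structure has lengths of 2.04 Å for C4-N8 and 2.62 Å for S9-C7 at the transition state, with a single imaginary frequency of 348i cm-1. The finished ring has C4-N8 measuring 1.38 Å at the product end of the path and S9-C7 measuring 1.74 Å.

How much bonding do those distances carry? Bond orders are Wiberg bond orders in the IAO basis and charges are IAO charges, at B3LYP-D3(BJ)/def2-SVP. The two new bonds carry a C4-N8 bond order of 0.31 at the transition state and an S9-C7 bond order of 0.25. On average the two forming bonds stand at 23% of their change in bond order, and this is an early transition state. C4-N8 and S9-C7 are about equally far along at the transition state, and the path runs in one stage.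

What has become of the two bonds drawn triple in the partners? They stand at a C4-N2 bond order of 2.22 at the transition state and an N8-C7 bond order of 2.56.

Which partner hands electrons to the other? Partner A has given up 0.10 e of charge at the transition state, and partner B has taken up 0.10 e of charge at the transition state. Among the frontier orbitals, the gap from the HOMO of partner A to the LUMO of partner B at B3LYP-D3(BJ)/def2-SVP, 4.2 eV, is smaller than the gap from the HOMO of partner B to the LUMO of partner A at B3LYP-D3(BJ)/def2-SVP, 7.3 eV.

Energies are given in free energy (harmonic, 1 atm) at M06-2X/def2-TZVP//B3LYP-D3(BJ)/def2-SVP in the gas phase, unless something else is named, and a barrier is counted from the complex of the two partners. What does it cost, in electronic energy, to bend each partner into shape? The electronic distortion energy of partner A at B3LYP-D3(BJ)/def2-SVP in the gas phase, 16.3 kcal/mol, is larger than that of partner B, 4.1 kcal/mol. Against that cost stands an electronic interaction energy of -20.2 kcal/mol between the two distorted partners at the transition state at B3LYP-D3(BJ)/def2-SVP in the gas phase.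

How high is the barrier? In the calculation the step has a barrier of 17.9 kcal/mol in free energy (harmonic, 1 atm) above the complex of the two partners at M06-2X/def2-TZVP//B3LYP-D3(BJ)/def2-SVP in the gas phase.

Where does the step end? It ends with a -37.5 kcal/mol reaction energy in free energy (harmonic, 1 atm) between the minima at the two ends of the path at M06-2X/def2-TZVP//B3LYP-D3(BJ)/def2-SVP in the gas phase.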